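Both channels begin at the same reactant, `C[C:5](=[CH2:1])[C:7](O)(O)[NH:2]C`. In it C7 bears two hydroxyl groups and the methylamino nitrogen N2, and it is bonded to C5, which carries a methyl group and a double bond to the methylene carbon C1. Both channels give up the bond between C7 and N2, both keep the nitrogen within the molecule, and both give one molecule as product. In both, the reacting atoms C1, C5, C7 and N2 form a ring of four atoms at the transition state.

The fork lies in where N2 is bonded in the product and in what becomes of C7. Channel 2 is written `C[C:5](=[CH2:1])[C:7](O)(O)[NH:2]C>>C[C:5]([CH2:1][NH:2]C)=[C:7](O)O`. Here C1-N2 forms and N2-C7 breaks. C1-C5 drops to a single bond, and C7-C5 rises to a double bond. The product `CNCC(C)=C(O)O` is an open chain in which the two hydroxyl groups stand on a doubly bonded carbon. Channel 1 is written `C[C:5](=[CH2:1])[C:7](O)(O)[NH:2]C>>C[C:5]1([NH:2]C)[CH2:1][C:7]1(O)O`. Here N2-C5 forms, C7-C1 forms and C7-N2 breaks, while C5-C1 drops to a single bond. The product `C[NH:2][C:5]1(C)[CH2:1][C:7]1(O)O` holds a three-membered carbon ring made of C5, C1 and C7.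

Three questions are open. How far has each changing bond come at each saddle point? Where does the charge sit there? How high are the two barriers?

On the terms used below: by bond order is meant the Wiberg bond order in the IAO basis, by charge the IAO charge, at B3LYP-D3(BJ)/def2-SVP on the data set's geometries. In channel 2 there are two bonds to weigh against each other: at the transition state of channel 2, N2-C7 is less advanced than C1-N2. As a summary of both, on average the two forming and breaking bonds stand at 47% of their change in bond order at the transition state of channel 2. The charges there show C1 with a charge of -0.10 e, C7 with a charge of 0.50 e and N2 with a charge of -0.26 e.

Channel 1 has three bonds to weigh. Of the breaking bond and the new bond to nitrogen, at the transition state of channel 1, C7-N2 is further along than N2-C5. Of the two new bonds, N2-C5 is further along than C7-C1 at the transition state of channel 1. For the three as a group, on average the three forming and breaking bonds stand at 51% of their change in bond order at the transition state of channel 1. The same four atoms now show C1 with a charge of -0.59 e, C7 with a charge of 0.55 e and N2 with a charge of -0.51 e, and the carbon that receives the nitrogen appears as C5 with a charge of 0.09 e.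

Set side by side, the two saddle points can be asked two things. As to their position between reactant and product, the transition state is central in both channels. As to how evenly the bond changes are spread, the synchronicity at the transition state of channel 1, 0.63, and that at the transition state of channel 2, 0.59, are about the same.

The energies need a convention: what follows is electronic energy at B3LYP-D3/TZVP in the gas phase wherever nothing else is named, with each barrier counted from the reactant as the data set optimised it on its own. The energies are the RGD1 data set's own, at B3LYP-D3/TZVP; the set assigned each saddle point to its reaction with a trained classifier and reports no path followed from any of them at a DFT level; bond orders and charges are ours, at B3LYP-D3(BJ)/def2-SVP on the data set's geometries. For the two product sides, the reaction energy in electronic energy at B3LYP-D3/TZVP in the gas phase (between the molecules of the two sides, each as the data set optimised it on its own) on channel 2, -4.0 kcal/mol, is lower than that on channel 1, 13.9 kcal/mol. For the barriers, from channel 1 to channel 2 the barrier in electronic energy at B3LYP-D3/TZVP in the gas phase (above the reactant as the data set optimised it on its own) goes down by 1.1 kcal/mol, from 74.2 kcal/mol to 73.1 kcal/mol. What this comparison of two barriers covers has a limit that belongs beside it. No winner is named among these channels: the data set holds further channels from this reactant that are not told here.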